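`[H]/N=[C:4](\[N:9]=[C:5]=O)[CH:7]=C`

One group is changed: C7 bears a hydrogen in `[H]/N=[C:4](\[N:9]=[C:5]=O)[CH:7]=C` and a methyl group in `[H]/N=[C:4](\[N:9]=[C:5]=O)[C:7](=C)C`. Everything else in the two drawings is alike, a vinyl-type carbon on C4, an imine nitrogen on C4, and N9 bridging C4 to the isocyanate carbon C5.

What does the step ask of C7? In the reactant C7 is bonded to C4; in the product, `C=[CH:7][C:5](=O)[N:9]=[C:4]=N` or `C=[C:7](C)[C:5](=O)[N:9]=[C:4]=N`, it is bonded to C5. C4-C7 breaks and C7-C5 forms. N9 stays bonded to both carbons, and the four reacting atoms C4, N9, C5 and C7 make a ring of four at the saddle point. The varied group therefore sits directly on the atom that exchanges one bond for another.

What has to be known? How high is the barrier in each member, and what does the methyl group do to it? How long are the two bonds to C7 at each saddle point? What charge sits on C7 there? Where does the product lie in energy?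

A convention comes before any energy: unless something else is named, an energy here is an electronic energy at B3LYP-D3/TZVP in the gas phase, and a barrier is counted from the reactant as the data set optimised it on its own. The energies are the RGD1 data set's own, at B3LYP-D3/TZVP; the set assigned each saddle point to its reaction with a trained classifier and reports no path followed from any of them at a DFT level; bond orders and charges are ours, at B3LYP-D3(BJ)/def2-SVP on the data set's geometries.

On the barrier, the calculation gives a plain reply: from the hydrogen member to the methyl member the barrier in electronic energy at B3LYP-D3/TZVP in the gas phase (above the reactant as the data set optimised it on its own) goes down by 1.5 kcal/mol, from 68.8 kcal/mol to 67.3 kcal/mol.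

Now the saddle points, one member at a time. The methyl group stands on C7, and both changing bonds share that atom. For the hydrogen member the calculation finds that C7-C5 at the transition state of the hydrogen member, 1.71 Å, is shorter than C4-C7, 1.78 Å. For the methyl member it finds that C7-C5 at the transition state of the methyl member, 1.73 Å, is shorter than C4-C7, 1.79 Å. On where the saddle point stands between the two sides, the transition state is central in both members.

Which quantities leave the two members apart, and which do not? A word on definitions is needed for that: the charges are IAO charges and the bond orders are of Wiberg's kind, in the IAO basis, at B3LYP-D3(BJ)/def2-SVP on the data set's geometries. Set side by side, the two members are about the same in the C7-C5 distance, the C4-C7 distance, the charge on C4 and the charge on C5, all at the transition state.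

That leaves the substituted atom itself. What charge does C7 carry at each saddle point? By the calculation, the charge on C7 at the transition state of the methyl member, -0.08 e, is more positive than that at the transition state of the hydrogen member, -0.24 e.

One question remains, the energy of the product side against the reactant side. The calculation finds that the reaction energy in electronic energy at B3LYP-D3/TZVP in the gas phase (between the molecules of the two sides, each as the data set optimised it on its own) for the hydrogen member, 8.2 kcal/mol, and that for the methyl member, 7.3 kcal/mol, are about the same.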